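Which bonds have to be made and broken in `N#C[C:4]1=[C:7](C#N)[C@H:5]2[CH2:8][CH2:11][C@@H:1]1[CH:3]=[C:2]2Br>>N#C[c:4]1[c:7](C#N)[cH:5][c:2](Br)[cH:3][cH:1]1.[CH2:8]=[CH2:11]`?

The step drawn here, read from left to right, is a retro-Diels-Alder loss of an alkene from a bicyclooctadiene to an arene.

C5-C8 and C1-C11 break. No pair of labelled atoms that stands unbonded on the left is bonded on the right.

What are the molecules? The reactant `N#C[C:7]1=[C:4](C#N)[C@H:1]2[CH:3]=[C:2](Br)[C@@H:5]1[CH2:8][CH2:11]2` has a six-membered ring running through C1, C3, C2, C5, C7 and C4, and a two-carbon bridge, C8-C11, links C5 to C1. The products are `N#Cc1ccc(Br)cc1C#N`, a benzene ring with two cyano groups and a bromine atom, and ethene, `C=C`.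

What sits at the reacting atoms? C5 and C1 each carry one hydrogen, and C8 and C11 are both methylene carbons. C5 is bonded to C2, which bears the bromine, and C1 is bonded to C3, which bears a hydrogen. C7 and C4 each bear a cyano group.

What becomes of the other bonds? C11-C8 rises to a double bond. C5-C7, C5-C2, C4-C1 and C1-C3, drawn single on the left, gain double-bond character in the arene. C7-C4 and C3-C2, drawn double on the left, are ring bonds of the arene on the right.

Every structure stays as optimised in the gas phase; a solvent model changes the energy alone; each barrier stands above the reactant at its lowest located minimum; one level serves throughout, B3LYP-D3(BJ)/def2-SVP, and the energies are electronic.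

The barrier of this step is 31.0 kcal/mol in the gas phase, 30.6 kcal/mol in a conductor-like polarizable continuum model of toluene, a shift of -0.4 kcal/mol with the change of medium.

Taking the 158 counted steps of the class together, the barrier shifts by a median of -0.4 kcal/mol, in eight of ten steps by -0.6 kcal/mol to -0.1 kcal/mol; this step belongs to those counted and lies within that span.

With a further step of the class in view, the barrier in the conductor-like model of toluene is estimated as the one in the gas phase less 0.4 kcal/mol, in most cases within 0.3 kcal/mol, the span's greatest distance from the median; what the margin covers is the shift's spread among the counted steps, not a model's error; more than half of the median shift is margin here (0.3 kcal/mol of 0.4 kcal/mol): the direction carries to a further step, the size much less so.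

For the step at hand, 31.0 kcal/mol less 0.4 kcal/mol gives 30.6 kcal/mol, the very value computed in the conductor-like model of toluene, to the tenth; with nothing taken off the gap would be 0.4 kcal/mol.

How often such an estimate holds was counted on some computed cases of the class; for further cases it may hold less often.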